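The first thought on seeing the structures goes to the ring carbon that bears the chlorine and to the sulfur of the anion: `c1([C@@H](C)NC(=O)C)ccc(Nc2ncc3cc([c:3]([Cl:1])cc3n2)-c2ccncc2)cc1.C[S-:7]>>c1[c:3]([S:7]C)c(-c2ccncc2)cc2cnc(Nc3ccc(cc3)[C@H](NC(C)=O)C)nc12.[Cl-:1]`. In kind, the step is an attack of an anionic nucleophile on a halogen-bearing aromatic carbon.

The forecaster reasoned that C3 lay outside the diazine ring, so activation should be indirect but real. Negative charge pushed into the ring on addition was expected to land on the two carbons ortho to C3 and on the one para to it. The forecaster reasoned that the para carbon, a ring fusion atom, would pass charge into the adjacent carbon-nitrogen double bond of the pyrimidine ring. The pyridyl group on one ortho carbon could take up charge on its nitrogen, though twisting would limit this. The forecaster judged thiolate to be a soft, fairly stabilised anion and no strong nucleophile in the gas phase. Chloride was thought to be only a moderate leaving group from an aromatic carbon. The anion's charge should be held tightly in the gas phase, and the forecaster argued that ion-dipole contact with the ring would stabilise the reactants. That stabilisation would have to be partly given up at the transition state. The forecaster judged that these costs and the ring's acceptors would fix the barrier.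

For the geometry, the acceptors were expected to be good but short of those of a nitro-type arene. The forecaster expected chloride to depart readily once the ring carbon puckered. The forecaster pictured a single, nearly concerted step with at most a shallow adduct. S7 should be fairly well bound to C3 at the saddle, and C3-Cl1 should be stretched alongside sulfur addition.

The source of the structures and energies is a neural network potential named OrbMol v2. In what comes next, gas-phase electronic energy is meant, counted from the complex of the two partners. The step has a barrier of 2.8 kcal/mol, and the blind forecast of 17.0 kcal/mol for the barrier lay 14.2 kcal/mol too high. Its energy balance is a reaction energy of -38.3 kcal/mol between the two end minima, with the products together as one complex. The start is one located arrangement of the partners, in one conformer, which need not be the lowest.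

For the two bonds that change, GFN2-xTB supplied charges and Wiberg bond orders. The saddle point has a C3-S7 distance of 2.53 Å at the transition state, and the guess of 2.25 Å for C3-S7 proved 0.28 Å too short. The same structure holds C3-S7 with a bond order of 0.30. The product has a C3-S7 length of 1.78 Å at the path's end. On the chlorine side, the saddle point holds C3-Cl1 with a bond order of 0.94 at the saddle. The reactant has C3-Cl1 at 1.73 Å in the path's first minimum. The saddle point has C3-Cl1 measuring 1.76 Å at the transition state, and the forecast of 2.00 Å for C3-Cl1 proved 0.24 Å too long. The potential imitates ωB97M-V/def2-TZVPD. To agree with DFT on steps of this kind, the energy of the saddle point was lowered by three tenths of a kcal/mol.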